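The reactant `C/[C:1](=[N:7]\O)[C@H:2](N)[C:4]#N` has three groups on C2: an amino group, the cyano group whose carbon is C4, and C1. C1 carries a methyl group and is doubly bonded to N7, the oxime nitrogen, which bears a hydroxyl group. In the product `C/[C:1](=[CH:2]\N)[N:7](O)[C:4]#N` the cyano group sits on N7, next to the hydroxyl group, and the amino group stands at the end of a carbon-carbon double bond.

Which bonds have to change? N7-C4 forms and C2-C4 breaks. C2-C1 rises to a double bond, and C1-N7 drops to a single bond. The cyano carbon moves from one end of the chain C2, C1, N7 to the other, and the reacting atoms form a ring of four atoms at the transition state.

What would one expect from the structures alone? The forecaster reasoned that the amino group on C2 could feed in its lone pair as C2-C4 stretches, so that C2 should tolerate the departure of an anion-like cyano fragment. It thought the cyano group should leave readily. The forecaster therefore expected C2-C4 to lengthen ahead of the closing of N7-C4, with the fragment drifting across in between. It reasoned that such a drift would give a flat region and a path in two stages around a single saddle point, and it expected that saddle point to be central. For the barrier, the forecaster argued that the ring of four atoms and the separation of charge with nothing around to support it should make the shift costly, and that the amino group would give only some relief.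

Now the path itself, from the reactant end. On the conventions: barriers are counted from the minimum at the reactant end of the path; unless something else is named they are given in electronic energy, in the gas phase, at B3LYP-D3(BJ)/def2-SVP. Further, the bond orders are of Wiberg's kind, in the IAO basis.

Where do the two bonds to C4 stand at a point near the start of the stretch? In the calculation, at 25% of the stretch of the path in which the bonds change the electronic energy at B3LYP-D3(BJ)/def2-SVP in the gas phase is 39.4 kcal/mol above the minimum at the reactant end of the path, with N7-C4 at 1.94 Å (bond order 0.21), C2-C4 at 1.59 Å (0.91).

Where does the saddle point lie? The calculation finds that the transition state comes at 66% of the stretch of the path in which the bonds change. On its position, the blind forecast that the transition state would be central does not hold: judged by how far the bond changes have come, the transition state is late.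

How high is the top? The path's own level gives a barrier of 63.0 kcal/mol in electronic energy above the minimum at the reactant end of the path at B3LYP-D3(BJ)/def2-SVP in the gas phase. Single points on the same geometries give a barrier of 68.4 kcal/mol in electronic energy above the minimum at the reactant end of the path at ωB97M-V/def2-TZVP//B3LYP-D3(BJ)/def2-SVP in the gas phase. As to the height, the blind forecast of 40.0 kcal/mol for the barrier in electronic energy above the minimum at the reactant end of the path at B3LYP-D3(BJ)/def2-SVP in the gas phase came out 23.0 kcal/mol too low.

Do the two bonds to C4 change one after the other? For the new bond, N7-C4 reaches half of its change at 53% of the stretch of the path in which the bonds change. For the old one, C2-C4 reaches half of its change at 65% of that stretch. Concerning the sequence, the blind forecast that C2-C4 would change before N7-C4 along the path has the numbers leaning against it: they put N7-C4 ahead, though not by enough on every measure for a firm call.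

Is there a pause on the way? The forecast that the path would run in two stages does not hold: the path runs in one stage.

What is left to look at is the cyano carbon near the product end of the stretch, where at 98% of the stretch of the path in which the bonds change the electronic energy at B3LYP-D3(BJ)/def2-SVP in the gas phase is 45.2 kcal/mol above the minimum at the reactant end of the path, with N7-C4 at 1.37 Å (bond order 1.12), C2-C4 at 2.30 Å (0.07).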